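`[CH2:2]=[N+:7]=[N-:1].COC(=O)[C:5]#[C:3]C(F)(F)F`

Two new bonds have to be made, C2-C5 and N1-C3, and none is broken outright. The reaction is `[CH2:2]=[N+:7]=[N-:1].COC(=O)[C:5]#[C:3]C(F)(F)F>>COC(=O)[C:5]1=[C:3](C(F)(F)F)[N:1]=[N:7][CH2:2]1`. In `[CH2:2]=[N+:7]=[N-:1]` the methylene carbon C2 and the terminal nitrogen N1 stand at the two ends of a chain of three atoms, with N7 between them. In `COC(=O)[C:5]#[C:3]C(F)(F)F` the alkyne carbon C5 carries the methyl ester group and the alkyne carbon C3 carries the trifluoromethyl group. As drawn, C2 is joined to the carbon with the ester and N1 to the carbon with the trifluoromethyl group. The bond C2-N7 drops to a single bond. The triple bond between the two alkyne carbons is drawn as a double bond in `COC(=O)[C:5]1=[C:3](C(F)(F)F)[N:1]=[N:7][CH2:2]1`. At the saddle point the reacting atoms C2, N7, N1, C3 and C5 form a ring of five atoms.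

The saddle point and the minima on both sides of it were optimised at B3LYP-D3(BJ)/def2-SVP in the gas phase; the other levels are single points on those structures. How high is the barrier, and how far does the number depend on the level that is named with it? A convention comes before any energy: barriers are counted from the separated molecules; unless something else is named they are given in electronic energy, in the gas phase, at B3LYP-D3(BJ)/def2-SVP.

The shifts are taken from the level of the geometries, and the level of like name stands at the head. Set against B3LYP-D3(BJ)/def2-SVP, B3LYP/def2-SVP//B3LYP-D3(BJ)/def2-SVP raises the barrier, counted from the separated molecules, by 6.0 kcal/mol, both in electronic energy in the gas phase. The other level gives a second answer: set against B3LYP-D3(BJ)/def2-SVP, PBE0-D3(BJ)/def2-SVP//B3LYP-D3(BJ)/def2-SVP moves the barrier, counted from the separated molecules, by 1.0 kcal/mol, which counts as about the same, both in electronic energy in the gas phase.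

The barriers themselves come in the same order, beginning with the level of the geometries. For this cycloaddition the calculation finds a 5.5 kcal/mol barrier in electronic energy above the separated molecules at B3LYP-D3(BJ)/def2-SVP in the gas phase. The single points on the same structures give an 11.5 kcal/mol barrier in electronic energy above the separated molecules at B3LYP/def2-SVP//B3LYP-D3(BJ)/def2-SVP in the gas phase. The remaining level yields a 4.5 kcal/mol barrier in electronic energy above the separated molecules at PBE0-D3(BJ)/def2-SVP//B3LYP-D3(BJ)/def2-SVP in the gas phase.

What is the energy of the ring closure as a whole? On the optimised structures themselves the result is a -60.5 kcal/mol reaction energy in electronic energy between the separate, relaxed molecules of the two sides at B3LYP-D3(BJ)/def2-SVP in the gas phase. Next stands a -54.1 kcal/mol reaction energy in electronic energy between the separate, relaxed molecules of the two sides at B3LYP/def2-SVP//B3LYP-D3(BJ)/def2-SVP in the gas phase. The series closes with a -69.6 kcal/mol reaction energy in electronic energy between the separate, relaxed molecules of the two sides at PBE0-D3(BJ)/def2-SVP//B3LYP-D3(BJ)/def2-SVP in the gas phase.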